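Let us begin with what the two paths share. Both start from the same pair of molecules, `Clc1ccccc1[N:1]=[N+:8]=[N-:7]` and `C1C[CH:6]=[CH:3]O1`. The first is an azide: a chain of three nitrogens, N1, N8 and N7, with N1 carrying the chlorinated benzene ring, N8 in the middle with a formal plus charge, and N7 at the end with a formal minus charge. The second is a five-membered ring holding one oxygen and one double bond, C6-C3, and C3 is the carbon of that bond joined to the oxygen. On either path each end nitrogen of the chain takes up one carbon of the double bond. Two bonds form, and a new five-membered ring closes, fused to the oxygen ring. C6-C3 drops to a single bond, and N1-N8 drops to a single bond.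

The fork lies in which nitrogen goes to which carbon. Path 1 is `Clc1ccccc1[N:1]=[N+:8]=[N-:7].C1C[CH:6]=[CH:3]O1>>Clc1ccccc1[N:1]1[N:8]=[N:7][C@H:3]2OCC[C@@H:6]12`: N1-C6 and N7-C3 form, and C3 ends up carrying the ring oxygen and N7. Path 2 is `Clc1ccccc1[N:1]=[N+:8]=[N-:7].C1C[CH:6]=[CH:3]O1>>Clc1ccccc1[N:1]1[N:8]=[N:7][C@@H:6]2CCO[C@H:3]12`: N1-C3 and N7-C6 form, and C3 ends up carrying the ring oxygen and N1.

That leaves some open questions on the board. How far has each new bond come at each transition state? How high does each barrier stand? Which of the two paths has the smaller barrier, and by how much?

We take path 1. Its transition state holds the reacting atoms in a ring of five atoms, and the optimised structure shows 2.16 Å for N1-C6 and 2.12 Å for N7-C3 at the transition state of path 1. How far has each bond travelled? A word on the yardstick: by bond order is meant the Wiberg bond order in the IAO basis, at B3LYP-D3(BJ)/def2-SVP. On this scale, N1-C6 has covered 33% of the way to its product bond order at the transition state of path 1, and N7-C3 has covered 37% of the way to its product bond order.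

Now path 2, again with a ring of five reacting atoms at its transition state. Here the calculation finds 2.28 Å for N1-C3 and 2.08 Å for N7-C6 at the transition state of path 2. As for the progress of these two bonds, N1-C3 has covered 24% of the way to its product bond order, and N7-C6 has covered 40% of the way to its product bond order.

With both saddle points drawn, we can ask how high each one stands. For the energies, the setting, unless another is named: electronic energy, ωB97M-V/def2-TZVP//B3LYP-D3(BJ)/def2-SVP, the gas phase, with a barrier measured from the separated molecules. With the two transition states side by side, from path 2 to path 1 the barrier in electronic energy above the separated molecules at ωB97M-V/def2-TZVP//B3LYP-D3(BJ)/def2-SVP in the gas phase goes up by 3.6 kcal/mol, from 14.7 kcal/mol to 18.3 kcal/mol. On the question of the fork, path 2 is favoured over path 1, of the paths computed.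

We go back to the geometries now and ask where the two saddle points differ. Are the two forming bonds equal in length on each path? The calculation has it that N1-C6 at the transition state of path 1, 2.16 Å, is longer than N7-C3, 2.12 Å, and that N7-C6 at the transition state of path 2, 2.08 Å, is shorter than N1-C3, 2.28 Å. And by bond order, which of the two new bonds on path 2 has come further? At the transition state of path 2, N7-C6 is further along than N1-C3. Where do the two saddle points stand along their paths? The transition state is early in both paths.

What of the two fused products? The reaction energy in electronic energy between the separate, relaxed molecules of the two sides at ωB97M-V/def2-TZVP//B3LYP-D3(BJ)/def2-SVP in the gas phase on path 1, -33.4 kcal/mol, is higher than that on path 2, -38.5 kcal/mol. One more pair of barriers belongs on the board: the barrier in electronic energy above the separated molecules at B3LYP-D3(BJ)/def2-SVP in the gas phase on path 1, 11.9 kcal/mol, is higher than that on path 2, 8.5 kcal/mol.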